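`CC(=O)N1[CH2:9][CH:1]=[C:5](c2ccncc2)[CH2:3]1`

What happens bond by bond when this ring gives up dihydrogen, and how high is the barrier?

The ring nitrogen carries an acetyl group and is bonded to C9 and C3. C9 bears H9 and stands next to C1. C3 bears H3 and stands next to C5, which carries a pyridyl group. C1 and C5 share the ring double bond. The step as drawn is `CC(=O)N1[CH2:9][CH:1]=[C:5](c2ccncc2)[CH2:3]1>>CC(=O)n1[cH:9][cH:1][c:5](-c2ccncc2)[cH:3]1.[H][H]`. The step drawn here, read from left to right, is a loss of dihydrogen from a five-membered ring (a 1,4-elimination across the ring). H9-C9 and C3-H3 break, and H9-H3 forms. In the drawn product ring, C9-C1 and C5-C3 gain double-bond character and C1-C5 drops to a single bond.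

The forecaster reasoned that two strong carbon-hydrogen bonds would have to stretch until H9 and H3 came close. It expected the gain from the new ring pi system to be only partly realized at the saddle point. The forecaster judged C9 and C3 to be chemically very similar. It reasoned that neither carbon-hydrogen bond would break clearly ahead of the other, and that H9-H3 would form as both lengthened. Bond breaking should be substantial but incomplete at the saddle point, so the transition state should be central. The whole path should run in a single stage.

For the energies that follow, unless the sentence names something else, read every energy as electronic energy at B3LYP-D3(BJ)/def2-SVP in the gas phase and every barrier as measured from the minimum at the reactant end of the path. The bond orders are of Wiberg's kind, in the IAO basis.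

Where does the transition state lie? The transition state comes at 37% of the stretch of the path in which the bonds change. For H9, H3 and their carbons C9 and C3, 37% of the way along the stretch of the path in which the bonds change, the electronic energy at B3LYP-D3(BJ)/def2-SVP in the gas phase lies 57.8 kcal/mol above the minimum at the reactant end of the path; H9-H3 measures 1.09 Å (bond order 0.40), H9-C9 measures 1.53 Å (0.46), C3-H3 measures 1.49 Å (0.48). Concerning its place on the way, the blind forecast that the transition state would be central holds: early or late is judged here by the bond orders: on average the three forming and breaking bonds have come 46% of their way at the transition state (early under 40%, late over 60%), which makes it central; the place on the way, in per cent of the stretch, is a second measure.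

How high is the barrier? The calculation gives a barrier that comes to 60.4 kcal/mol above the minimum at the reactant end of the path, in electronic energy at ωB97M-V/def2-TZVP//B3LYP-D3(BJ)/def2-SVP in the gas phase. Beside it stands a barrier that comes to 57.8 kcal/mol above the minimum at the reactant end of the path, in electronic energy at B3LYP-D3(BJ)/def2-SVP in the gas phase. The blind forecast of 65.0 kcal/mol for the barrier in electronic energy above the minimum at the reactant end of the path at B3LYP-D3(BJ)/def2-SVP in the gas phase was 7.2 kcal/mol too high.

Do the bonds change together or one after the other? The blind forecast that the two bonds would change together along the path holds: along the path H9-C9 and H9-H3 change together. For the two carbon-hydrogen bonds, along the path H9-C9 and C3-H3 change together. Over how many stages does the change run? The blind forecast that the path would run in one stage holds: along the path the bonds change in one stage.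

Turning to H9-H3 once more, 100% of the way along the stretch of the path in which the bonds change, the electronic energy at B3LYP-D3(BJ)/def2-SVP in the gas phase lies 27.8 kcal/mol above the minimum at the reactant end of the path; H9-H3 measures 0.77 Å (bond order 0.93), H9-C9 measures 2.14 Å (0.04), C3-H3 measures 2.11 Å (0.04). The path goes on beyond the point at 100% of that stretch: the energy there is still 13.4 kcal/mol above the minimum at the product end of the path. The calculation finds a reaction energy of 14.4 kcal/mol between the minima at the two ends of the path, in electronic energy at B3LYP-D3(BJ)/def2-SVP in the gas phase.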